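Question: for the cycloaddition `[CH:9]#[N+:2][NH-:4].CS[C:1]#[C:3]C>>CS[c:1]1[cH:9][n:2][nH:4][c:3]1C`, what does "the barrier" amount to, and how does the quoted number depend on the way it is evaluated?

Answer. At the transition state the reacting atoms form a ring of five atoms: C9, N2 and N4 from `[CH:9]#[N+:2][NH-:4]`, and C1 and C3 from `C[C:3]#[C:1]SC`. C9-C1 forms and N4-C3 forms, which closes the ring of the product `CS[c:1]1[cH:9][n:2][nH:4][c:3]1C`. C1 carries the methylthio group and C3 the methyl group, so in the product the sulfur substituent stands next to the carbon that bears a hydrogen, and the methyl group stands next to the nitrogen that bears a hydrogen. In the drawn structures, C9-N2 starts as a triple bond and C1-C3 starts as a triple bond; both end as members of the new ring.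

There is one saddle point, yet several questions remain open. How high does it lie above the two separated reactants? Does that height stay put when the same geometries are evaluated with another functional or basis set? Does a continuum solvent move it?

A convention comes before any number: unless something else is named, an energy here is an electronic energy at ωB97M-V/def2-TZVP on geometries from B3LYP-D3(BJ)/def2-SVP in the gas phase, and a barrier is counted from the separated molecules. On that footing the calculation finds a 9.3 kcal/mol barrier in electronic energy above the separated molecules at ωB97M-V/def2-TZVP//B3LYP-D3(BJ)/def2-SVP in the gas phase.

Next, the level of theory on fixed geometries. Side by side, the barrier in electronic energy above the separated molecules in the gas phase, always with the saddle point and the minima on both sides as optimised at B3LYP-D3(BJ)/def2-SVP, comes to 6.5 kcal/mol at B3LYP-D3(BJ)/def2-SVP, 8.8 kcal/mol at M06-2X/6-311+G(d,p), 9.4 kcal/mol at ωB97X-D/def2-SVP, 11.8 kcal/mol at ωB97X-D/def2-TZVP and 9.3 kcal/mol at ωB97M-V/def2-TZVP. Each alternative can also be referred to the level that supplied the geometries. For the first of them, set against B3LYP-D3(BJ)/def2-SVP, M06-2X/6-311+G(d,p)//B3LYP-D3(BJ)/def2-SVP raises the barrier, counted from the separated molecules, by 2.3 kcal/mol, both in electronic energy in the gas phase. With the range-separated functional in the same basis as the geometry, set against B3LYP-D3(BJ)/def2-SVP, ωB97X-D/def2-SVP//B3LYP-D3(BJ)/def2-SVP raises the barrier, counted from the separated molecules, by 2.9 kcal/mol, both in electronic energy in the gas phase. With that functional in the triple-zeta basis, set against B3LYP-D3(BJ)/def2-SVP, ωB97X-D/def2-TZVP//B3LYP-D3(BJ)/def2-SVP raises the barrier, counted from the separated molecules, by 5.3 kcal/mol, both in electronic energy in the gas phase.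

Finally, the medium, in four continuum descriptions covering two solvents. For acetonitrile, going from the gas phase to a conductor-like polarizable continuum model of acetonitrile at B3LYP-D3(BJ)/def2-SVP, in electronic energy, raises the barrier, counted from the separated molecules, by 2.3 kcal/mol. In the other model of that solvent, going from the gas phase to the SMD (solvation model based on density) continuum model of acetonitrile at B3LYP-D3(BJ)/def2-SVP, in electronic energy, raises the barrier, counted from the separated molecules, by 1.3 kcal/mol. For toluene, going from the gas phase to a conductor-like polarizable continuum model of toluene at B3LYP-D3(BJ)/def2-SVP, in electronic energy, raises the barrier, counted from the separated molecules, by 1.3 kcal/mol. In the remaining description, going from the gas phase to the SMD (solvation model based on density) continuum model of toluene at B3LYP-D3(BJ)/def2-SVP, in electronic energy, moves the barrier, counted from the separated molecules, by 0.5 kcal/mol, which counts as about the same.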